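`CC(C)OC(C)(C)[CH:7]=[O+:2][BH3-:4]`

Let us begin with what is drawn on the board. C7 carries one hydrogen and sits next to a carbon bearing two methyl groups and an isopropoxy group. C7 is double-bonded to O2, which bears a formal positive charge. O2 also carries B4, a formally negative boron with three hydrogens, one of which we call H4. The step as drawn is `CC(C)OC(C)(C)[CH:7]=[O+:2][BH3-:4]>>CC(C)OC(C)(C)[CH2:7][O:2][BH2:4]`. As drawn, from left to right, this step is a hydride shift from boron to carbon in the Lewis adduct of a borane and a carbonyl compound. We see H4-C7 form and B4-H4 break, while C7-O2 drops to a single bond.

From the structures one would expect the B4-H4 bond to be polarised toward hydridic character already. The forecaster reasoned that C7 would be strongly electrophilic after oxygen donated to boron. It expected a facile shift. The forecaster also expected an exothermic reaction. It reasoned that a covalent boron-oxygen single bond and a carbon-hydrogen bond would replace a weak coordinative boron-oxygen interaction and a boron-hydrogen bond. It thought the loss of charge separation would add to this.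

Now we need an energy scale. Unless something else is named, an energy here is an electronic energy at ωB97M-V/def2-TZVP on geometries from B3LYP-D3(BJ)/def2-SVP in the gas phase and a barrier is counted from the reactant at its lowest located minimum. How high is the climb? The calculation gives a 13.3 kcal/mol barrier at ωB97M-V/def2-TZVP//B3LYP-D3(BJ)/def2-SVP in the gas phase, in electronic energy, above the reactant at its lowest located minimum. The blind forecast of 10.0 kcal/mol for the barrier in electronic energy above the reactant at its lowest located minimum at ωB97M-V/def2-TZVP//B3LYP-D3(BJ)/def2-SVP in the gas phase was 3.3 kcal/mol too low.

We now walk away from the bare electronic energy, one kind at a time. With zero-point energy included, we have a 12.5 kcal/mol barrier at ωB97M-V/def2-TZVP//B3LYP-D3(BJ)/def2-SVP in the gas phase, in electronic energy with zero-point energy, above the reactant at its lowest located minimum. Enthalpy is the next stop, with a 12.0 kcal/mol barrier at ωB97M-V/def2-TZVP//B3LYP-D3(BJ)/def2-SVP in the gas phase, in enthalpy, above the reactant at its lowest located minimum. Harmonic free energy brings us to a 13.3 kcal/mol barrier at ωB97M-V/def2-TZVP//B3LYP-D3(BJ)/def2-SVP in the gas phase, in free energy (harmonic, 1 atm), above the reactant at its lowest located minimum. Changing the standard state, we write down a 13.3 kcal/mol barrier at ωB97M-V/def2-TZVP//B3LYP-D3(BJ)/def2-SVP in the gas phase, in free energy (harmonic, 1 M), above the reactant at its lowest located minimum.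

The treatment of low modes after Grimme gives each vibration an entropy between that of a harmonic oscillator and that of a free rotor, the softer the vibration the closer to the rotor, while zero-point energy and enthalpy stay harmonic. With the low modes handled this way, we reach a 13.0 kcal/mol barrier at ωB97M-V/def2-TZVP//B3LYP-D3(BJ)/def2-SVP in the gas phase, in free energy (low modes after Grimme, 1 atm), above the reactant at its lowest located minimum. In the other standard state, we note a 13.0 kcal/mol barrier at ωB97M-V/def2-TZVP//B3LYP-D3(BJ)/def2-SVP in the gas phase, in free energy (low modes after Grimme, 1 M), above the reactant at its lowest located minimum.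

Now the level of theory. Level after level on the same structures (the saddle point and the minima on both sides, from B3LYP-D3(BJ)/def2-SVP), the barrier in electronic energy above the reactant at its lowest located minimum in the gas phase reads 14.9 kcal/mol at B3LYP-D3(BJ)/def2-SVP, 13.7 kcal/mol at M06-2X/6-31G(d), 13.5 kcal/mol at PBE0-D3(BJ)/def2-SVP, 14.1 kcal/mol at ωB97X-D/def2-SVP and 13.3 kcal/mol at ωB97M-V/def2-TZVP. We can also set each one against the level that supplied the geometries. With B3LYP-D3(BJ)/def2-SVP as the reference, M06-2X/6-31G(d)//B3LYP-D3(BJ)/def2-SVP gives a barrier, counted from the reactant at its lowest located minimum, that is 1.2 kcal/mol lower, in electronic energy in the gas phase. Then with B3LYP-D3(BJ)/def2-SVP as the reference, PBE0-D3(BJ)/def2-SVP//B3LYP-D3(BJ)/def2-SVP gives a barrier, counted from the reactant at its lowest located minimum, that is 1.4 kcal/mol lower, in electronic energy in the gas phase. Then with B3LYP-D3(BJ)/def2-SVP as the reference, ωB97X-D/def2-SVP//B3LYP-D3(BJ)/def2-SVP moves the barrier, counted from the reactant at its lowest located minimum, by no more than 0.8 kcal/mol, in electronic energy in the gas phase: the two values count as about the same.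

Where does the step lead? The path ends with a reaction energy of -38.0 kcal/mol at ωB97M-V/def2-TZVP//B3LYP-D3(BJ)/def2-SVP in the gas phase, in electronic energy, between the minima at the two ends of the path. We also have a reaction energy of -37.7 kcal/mol at B3LYP-D3(BJ)/def2-SVP in the gas phase, in electronic energy, between the minima at the two ends of the path. The calculation adds a reaction energy of -38.6 kcal/mol at ωB97M-V/def2-TZVP//B3LYP-D3(BJ)/def2-SVP in the gas phase, in electronic energy, between the reactant and the product, each at its lowest located minimum. The blind forecast of -30.0 kcal/mol for the reaction energy in electronic energy between the reactant and the product, each at its lowest located minimum at ωB97M-V/def2-TZVP//B3LYP-D3(BJ)/def2-SVP in the gas phase was 8.6 kcal/mol too high.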